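In `[CH:9]#[N+:5][NH-:1].c1ccc([C:2](c2ncco2)=[O:8])cc1>>c1ccc([C@@:2]2(c3ncco3)[NH:1][N:5]=[CH:9][O:8]2)cc1` two bonds have to be made, C9-O8 and N1-C2, and the bonds that have to give way are C9-N5 and O8-C2, each of which keeps its two atoms joined. As drawn, from left to right, this step is a 1,3-dipolar cycloaddition of a nitrile imine to a carbonyl group. One reactant, `[CH:9]#[N+:5][NH-:1]`, is a chain of three atoms other than hydrogen. Its terminal carbon, C9, bears one hydrogen and is joined by a triple bond to the central nitrogen, N5, which carries a formal positive charge. N5 is singly bonded to N1, the other end of the chain, which bears one hydrogen and a formal negative charge. These two hydrogens are the only substituents on the chain. The other reactant, `c1ccc([C:2](c2ncco2)=[O:8])cc1`, is a ketone. Its carbonyl carbon, C2, is double-bonded to O8 and carries two rings: a phenyl group and an oxazole ring, attached through the ring carbon that lies between the ring nitrogen and the ring oxygen. Neither ring holds a reacting atom. The two ends of the chain meet the two atoms of the carbonyl group, the carbon end C9 going to oxygen and the nitrogen end N1 going to carbon. C9-N5 drops to a double bond and O8-C2 drops to a single bond. What is new in `c1ccc([C@@:2]2(c3ncco3)[NH:1][N:5]=[CH:9][O:8]2)cc1` is a five-membered ring of C2, N1, N5, C9 and O8. C2 now bears O8, N1, the phenyl group and the oxazole ring, and it is a stereocentre, drawn in one configuration. N1 and C9 each keep their hydrogen, and the formal charges are gone. Both barriers are electronic energies in the gas phase, counted from the separated molecules, on geometries from B3LYP-D3(BJ)/def2-SVP. At B3LYP-D3(BJ)/def2-SVP this step's barrier is 4.7 kcal/mol, at ωB97M-V/def2-TZVP 7.0 kcal/mol: a move by +2.3 kcal/mol. Its class, 39 steps computed alike, has a median of +2.4 kcal/mol for that change, with eight of ten from +1.5 kcal/mol to +4.5 kcal/mol: this step lies inside that span. In eight of ten or more of these steps the class's median, added to the barrier at B3LYP-D3(BJ)/def2-SVP, gave the barrier at ωB97M-V/def2-TZVP to within 2.1 kcal/mol: on a next step of the class computed alike allow for that much. This step's own sum, 7.1 kcal/mol, misses its barrier at ωB97M-V/def2-TZVP by 0.1 kcal/mol: within the allowance; taken as it is, the barrier at B3LYP-D3(BJ)/def2-SVP misses that at ωB97M-V/def2-TZVP by 2.3 kcal/mol; this step is one of the 39 steps counted.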